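`O=C1CC[N+:8](=[CH2:9])[N-:3]1.CN(C)[CH:7]=[CH2:5]`

C9-C7 and N3-C5 are the two bonds that have to form in `O=C1CC[N+:8](=[CH2:9])[N-:3]1.CN(C)[CH:7]=[CH2:5]>>CN(C)[C@@H:7]1[CH2:9][N:8]2CCC(=O)[N:3]2[CH2:5]1`. The step drawn here, read from left to right, is a 1,3-dipolar cycloaddition of an azomethine imine to an alkene. The azomethine imine `O=C1CC[N+:8](=[CH2:9])[N-:3]1` is a five-membered ring made up of N3, N8, two methylene carbons and a carbonyl carbon. In this ring N8 carries a formal positive charge and a double bond to C9, an exocyclic methylene carbon, while N3 carries a formal negative charge and is attached to the carbonyl carbon. The alkene `CN(C)[CH:7]=[CH2:5]` has its dimethylamino group and one hydrogen on C7, and C5 is its methylene end. The product `CN(C)[C@@H:7]1[CH2:9][N:8]2CCC(=O)[N:3]2[CH2:5]1` is a bicycle of two five-membered rings that share the bond between the two nitrogens. The ring closed in this step contains C9, N8, N3, C5 and C7. The drawing shows no bond lost outright on the product side: C9-N8 drops to a single bond, and C7-C5 drops to a single bond. The formal charges on N8 and N3 are gone from the product. C7 is drawn as a stereocentre with a defined configuration, bearing the dimethylamino group. In this class two molecules become one; for both reaction energies the reactant side's energy is taken off the product side's: a difference between the separate, relaxed molecules of the two sides; the geometries, the harmonic frequencies and the energies all come from one level, B3LYP-D3(BJ)/def2-SVP in the gas phase. This step's reaction energy is -35.3 kcal/mol in electronic energy and -30.5 kcal/mol with zero-point energy: a correction of +4.8 kcal/mol. The correction is a change in zero-point energy, the energy that every vibration keeps even at absolute zero: one molecule made from two has more vibrations than the two had together. Whatever the class, over 22,029 computed steps in which two molecules become one, the largest with 28 non-hydrogen atoms, the median correction is +4.5 kcal/mol, four in five from +3.4 kcal/mol to +5.6 kcal/mol; for a step whose class is not counted, that gives: electronic reaction energy plus 4.5 kcal/mol, margin 1.1 kcal/mol. That margin comes from the classes counted, most of them cycloadditions, and holds less often outside them. Set apart as this class, 238 counted steps show a median correction of +4.7 kcal/mol, with +4.3 kcal/mol to +5.1 kcal/mol for four in five; the step told here stands inside that range. To estimate the reaction energy with zero-point energy of a further step of this class, add 4.7 kcal/mol to its electronic reaction energy and allow 0.4 kcal/mol (how far that range reaches from its median); such a margin covers the correction alone and says nothing of how accurate either reaction energy is. Worked on this step, the rule by the count of molecules gives -30.8 kcal/mol; computed: -30.5 kcal/mol; 0.3 kcal/mol apart, inside the count's margin of 1.1 kcal/mol. Worked with the class's median, -35.3 kcal/mol plus 4.7 kcal/mol comes to -30.6 kcal/mol, 0.1 kcal/mol from the computed -30.5 kcal/mol, inside the class's margin of 0.4 kcal/mol; of the two the class's rule lands nearer.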